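I begin with the drawing: `N#C[C:6]1=[CH:5][CH:4]=[CH:1]CC1.CN(C)C(=O)[C:8]#[CH:2]>>CN(C)C(=O)[C:8]1=[CH:2][C@:6]2(C#N)CC[C@H:1]1[CH:4]=[CH:5]2`. C6 carries the cyano group. C5 and C4 are plain ring carbons with one hydrogen each. C1 also has one hydrogen, and two methylene groups close the ring between C1 and C6. The ring of `N#CC1=CC=CCC1` holds six atoms. On the other partner, `[CH:2]#[C:8]C(=O)N(C)C`, C2 is the alkyne end with its hydrogen. C8 carries the dimethylamide group through its carbonyl carbon.

Now I commit to the bonds. C6-C2 forms. C1-C8 forms. C6-C5 drops to a single bond, and so does C4-C1. C5-C4 rises to a double bond. C2-C8 drops to a double bond. At the transition state the reacting atoms form a ring of six atoms.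

The step drawn here, read from left to right, is a Diels-Alder reaction with an alkyne as the dienophile. Turning an acyl group about its bond to the alkyne carbon can give more than one saddle point, and only one of them is given here, so its barrier is not shown to be the lowest; a check of eight reactions of amide, aldehyde, trifluoromethyl ketone and diester alkynes (b3lyp-d3bj with def2-svp, up to five starts each) found two to four, the two lowest about the same in height on six, close on two.

What should the step cost? The forecaster reasoned that the amide carbonyl should activate the alkyne. It thought the cyano group on the diene would weaken the orbital match and slow the step. It expected the ring to help, since a diene locked in a ring should pay no conformational penalty. The forecaster argued that trading the triple bond and two pi bonds for new sigma bonds should release a great deal of energy. It thought the bicyclic product would trim that gain.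

Now I need a number, and one convention comes first: what follows is electronic energy at ωB97M-V/def2-TZVP on geometries from B3LYP-D3(BJ)/def2-SVP in the gas phase, with each barrier counted from the separated molecules, wherever nothing else is named. How high is the saddle point? The calculation gives a barrier of 17.9 kcal/mol in electronic energy above the separated molecules at ωB97M-V/def2-TZVP//B3LYP-D3(BJ)/def2-SVP in the gas phase. Turning to the height of the climb, the blind forecast of 22.0 kcal/mol for the barrier in electronic energy above the separated molecules at ωB97M-V/def2-TZVP//B3LYP-D3(BJ)/def2-SVP in the gas phase turned out 4.1 kcal/mol too high.

I take the kinds of energy in turn. My first stop is a barrier of 19.0 kcal/mol in electronic energy with zero-point energy above the separated molecules at ωB97M-V/def2-TZVP//B3LYP-D3(BJ)/def2-SVP in the gas phase. I take the enthalpy of activation as the difference in enthalpy between the saddle point and the separated molecules, with zero-point and thermal terms included. That quantity comes out as a barrier of 18.5 kcal/mol in enthalpy above the separated molecules at ωB97M-V/def2-TZVP//B3LYP-D3(BJ)/def2-SVP in the gas phase. Now free energy, where I find a barrier of 31.9 kcal/mol in free energy (harmonic, 1 atm) above the separated molecules at ωB97M-V/def2-TZVP//B3LYP-D3(BJ)/def2-SVP in the gas phase. The treatment of low modes is my next switch, and it leads to a barrier of 32.9 kcal/mol in free energy (low modes after Grimme, 1 atm) above the separated molecules at ωB97M-V/def2-TZVP//B3LYP-D3(BJ)/def2-SVP in the gas phase. Then I change the standard state and arrive at a barrier of 30.0 kcal/mol in free energy (harmonic, 1 M) above the separated molecules at ωB97M-V/def2-TZVP//B3LYP-D3(BJ)/def2-SVP in the gas phase. With both switches in place, I have a barrier of 31.0 kcal/mol in free energy (low modes after Grimme, 1 M) above the separated molecules at ωB97M-V/def2-TZVP//B3LYP-D3(BJ)/def2-SVP in the gas phase.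

Next I keep the structures and change the method. Level after level on the same structures (the saddle point and the minima on both sides, from B3LYP-D3(BJ)/def2-SVP), the barrier in electronic energy above the separated molecules in the gas phase reads 12.3 kcal/mol at B3LYP-D3(BJ)/def2-SVP, 22.9 kcal/mol at B3LYP/6-31G(d), 17.0 kcal/mol at ωB97X-D/def2-SVP and 17.9 kcal/mol at ωB97M-V/def2-TZVP. I measure two of these against the level of the geometry. For the first, with B3LYP-D3(BJ)/def2-SVP as the reference, B3LYP/6-31G(d)//B3LYP-D3(BJ)/def2-SVP gives a barrier, counted from the separated molecules, that is 10.6 kcal/mol higher, in electronic energy in the gas phase. For the second, with B3LYP-D3(BJ)/def2-SVP as the reference, ωB97X-D/def2-SVP//B3LYP-D3(BJ)/def2-SVP gives a barrier, counted from the separated molecules, that is 4.7 kcal/mol higher, in electronic energy in the gas phase.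

Last I ask what a continuum medium does to the climb. I start with going from the gas phase to a conductor-like polarizable continuum model of toluene at B3LYP-D3(BJ)/def2-SVP, in electronic energy, raises the barrier, counted from the separated molecules, by 1.4 kcal/mol. Then, going from the gas phase to the SMD (solvation model based on density) continuum model of toluene at B3LYP-D3(BJ)/def2-SVP, in electronic energy, raises the barrier, counted from the separated molecules, by 2.4 kcal/mol. I change the solvent now, and going from the gas phase to a conductor-like polarizable continuum model of acetonitrile at B3LYP-D3(BJ)/def2-SVP, in electronic energy, raises the barrier, counted from the separated molecules, by 2.6 kcal/mol. To finish the set, going from the gas phase to the SMD (solvation model based on density) continuum model of acetonitrile at B3LYP-D3(BJ)/def2-SVP, in electronic energy, raises the barrier, counted from the separated molecules, by 3.1 kcal/mol.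

Where does the step lead? The path ends at a reaction energy of -42.7 kcal/mol in electronic energy between the minima at the two ends of the path at ωB97M-V/def2-TZVP//B3LYP-D3(BJ)/def2-SVP in the gas phase. The geometry's own level has a reaction energy of -38.3 kcal/mol in electronic energy between the minima at the two ends of the path at B3LYP-D3(BJ)/def2-SVP in the gas phase. The two sides stand apart at a reaction energy of -50.8 kcal/mol in electronic energy between the separate, relaxed molecules of the two sides at ωB97M-V/def2-TZVP//B3LYP-D3(BJ)/def2-SVP in the gas phase. The blind forecast of -42.0 kcal/mol for the reaction energy in electronic energy between the separate, relaxed molecules of the two sides at ωB97M-V/def2-TZVP//B3LYP-D3(BJ)/def2-SVP in the gas phase turned out 8.8 kcal/mol too high.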